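The structures come first: `COC(OC)[C:2]#[N+:7][C-:3](C)[CH:6]=[CH2:9]>>COC(OC)[C:2]1=[N:7][C:3](C)=[CH:6][CH2:9]1`. C2 carries a carbon with two methoxy groups and is joined to N7 by a triple bond, and N7 bears a formal positive charge. C3 bears the formal negative charge, a methyl group and the vinyl unit of C6 and C9, and C9 is a bare methylene end. What has to change? C2-C9 forms and closes a five-membered ring of C2, N7, C3, C6 and C9. C2-N7 drops to a double bond, C6-C9 drops to a single bond, and C3-C6 rises to a double bond. The product carries no formal charge.

The step drawn here, read from left to right, is a 1,5-electrocyclisation of a C-vinyl nitrile ylide.

The saddle point and the minima on both sides were optimised at B3LYP-D3(BJ)/def2-SVP in gas phase, and every other level here is a single point on those geometries. The drawing leaves three things open. How high is the barrier to closing C2-C9 at the geometry's own level? What do the other levels give for this same saddle point? And how far does each of those numbers stand from the starting one?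

Unless something else is named, barriers are counted from the reactant at its lowest located minimum and given in electronic energy, in the gas phase, at B3LYP-D3(BJ)/def2-SVP. The reference for this step is an 11.3 kcal/mol barrier in electronic energy above the reactant at its lowest located minimum at B3LYP-D3(BJ)/def2-SVP in the gas phase. A single point on the same structures yields an 11.4 kcal/mol barrier in electronic energy above the reactant at its lowest located minimum at M06-2X/6-311+G(d,p)//B3LYP-D3(BJ)/def2-SVP in the gas phase. The next single point yields an 11.2 kcal/mol barrier in electronic energy above the reactant at its lowest located minimum at ωB97X-D/def2-TZVP//B3LYP-D3(BJ)/def2-SVP in the gas phase.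

Now the other end of the step: what energy separates the reactant from the ring? The geometry's own level gives a reaction energy that comes to -44.1 kcal/mol in electronic energy between the reactant and the product, each at its lowest located minimum at B3LYP-D3(BJ)/def2-SVP in the gas phase. The first single point gives a reaction energy that comes to -49.9 kcal/mol in electronic energy between the reactant and the product, each at its lowest located minimum at M06-2X/6-311+G(d,p)//B3LYP-D3(BJ)/def2-SVP in the gas phase. The second gives a reaction energy that comes to -50.7 kcal/mol in electronic energy between the reactant and the product, each at its lowest located minimum at ωB97X-D/def2-TZVP//B3LYP-D3(BJ)/def2-SVP in the gas phase.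

A sceptic still wants each barrier set against the reference, one level at a time. From B3LYP-D3(BJ)/def2-SVP to M06-2X/6-311+G(d,p)//B3LYP-D3(BJ)/def2-SVP the barrier, counted from the reactant at its lowest located minimum, moves by 0.1 kcal/mol: the two values count as about the same; both barriers are in electronic energy in the gas phase. Then, for the remaining level, from B3LYP-D3(BJ)/def2-SVP to ωB97X-D/def2-TZVP//B3LYP-D3(BJ)/def2-SVP the barrier, counted from the reactant at its lowest located minimum, moves by 0.1 kcal/mol: the two values count as about the same; both barriers are in electronic energy in the gas phase.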